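Let us start with what stands on the board. Partner A is `CC[C:1](C)=[N+:6]=[N-:3]`, which bears C1, N3 and N6, and partner B is `[CH2:8]=[CH:7]C=O`, which bears C7 and C8. C1 carries a methyl group and an ethyl group and is joined to N6, and N6 is joined to the terminal nitrogen N3. In the other molecule C8 is an unsubstituted methylene end, and C7 next to it bears the aldehyde group. To reach the product `CC[C@:1]1(C)[CH2:8][C@@H:7](C=O)[N:3]=[N:6]1`, C1-C8 forms and N3-C7 forms, so a ring closes. The drawn double bond C8-C7 drops to a single bond, and so does C1-N6.

Which of the two new bonds would one expect to be further along at the saddle point? The forecaster reasoned that the occupied frontier orbital of the diazo compound would weigh on C1 and that the vacant orbital of the enal would weigh on C8. It reasoned that this pairing should make the carbon-carbon contact the tighter of the two. The forecaster thought that C7 would be the less electrophilic end, so bonding to nitrogen should trail. As for the height of the climb, the forecaster judged that a reactive dipole and an activated alkene should meet at moderate cost.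

Now to the optimised saddle point, where the reacting atoms form a ring of five atoms, with the aldehyde carbonyl group s-cis to the reacting double bond C8-C7. We find C1-C8 at 2.16 Å and N3-C7 at 2.52 Å at the transition state. For the carbon-carbon distance, the forecast of 2.25 Å for C1-C8 came out 0.09 Å too long, which counts as a hit. The forecast of 2.62 Å for N3-C7 came out 0.10 Å too long, which counts as a hit.

How far has each bond come? A word on terms: by bond order is meant the Wiberg bond order in the IAO basis, by charge the IAO charge, at B3LYP-D3(BJ)/def2-SVP. In those terms the bond order of N3-C7 at the transition state, 0.18, is smaller than that of C1-C8, 0.38. On the question of which bond is further on, the blind forecast that C1-C8 would be further along than N3-C7 at the transition state holds: at the transition state, C1-C8 is further along than N3-C7. Following the path away from the saddle point, along the path C1-C8 changes before N3-C7, and along the path the bonds change in one stage.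

Which partner gives electrons? The frontier orbitals speak to that: the gap from the HOMO of partner A to the LUMO of partner B at B3LYP-D3(BJ)/def2-SVP, 3.3 eV, is smaller than the gap from the HOMO of partner B to the LUMO of partner A at B3LYP-D3(BJ)/def2-SVP, 6.1 eV. The charges go the same way, because partner A has given up 0.23 e of charge at the transition state.

Only now do we ask how high the step is. Our convention: unless something else is named, an energy here is an electronic energy at ωB97M-V/def2-TZVP on geometries from B3LYP-D3(BJ)/def2-SVP in the gas phase, and a barrier is counted from the separated molecules. The calculation gives a barrier of 3.4 kcal/mol in electronic energy above the separated molecules at ωB97M-V/def2-TZVP//B3LYP-D3(BJ)/def2-SVP in the gas phase. The step ends with a reaction energy of -41.2 kcal/mol in electronic energy between the separate, relaxed molecules of the two sides at ωB97M-V/def2-TZVP//B3LYP-D3(BJ)/def2-SVP in the gas phase. Regarding the climb, the blind forecast of 10.5 kcal/mol for the barrier in electronic energy above the separated molecules at ωB97M-V/def2-TZVP//B3LYP-D3(BJ)/def2-SVP in the gas phase came out 7.1 kcal/mol too high.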